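In the nitrile sulfide `[S-:6][N+:3]#[C:1]c1ccccc1` a phenyl group sits on C1, and no other substituent is attached to the three-atom chain C1, N3, S6. As drawn, C1 is triply bonded to N3, which bears a positive formal charge, and N3 is singly bonded to the terminal atom S6, which bears a negative formal charge. The partner `[CH2:9]=[CH:4]c1ccsc1` is an alkene with a thiophene ring on one of its carbons: C4 carries that ring and one hydrogen, while its neighbour C9 is a terminal methylene end with two hydrogens and no substituent. The thiophene ring is joined to C4 through a ring carbon that is one atom removed from its sulfur. The reaction as drawn is `c1ccc([C:1]#[N+:3][S-:6])cc1.c1cc([CH:4]=[CH2:9])cs1>>c1ccc([C:1]2=[N:3][S:6][C@H:4](c3ccsc3)[CH2:9]2)cc1`. The step drawn here, read from left to right, is a 1,3-dipolar cycloaddition of a nitrile sulfide to an alkene.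

Reading the two sides against each other, C1 ends up bonded to C9 and S6 to C4, with the phenyl group still on C1 and the thiophene ring still on C4. Two bonds form, C1-C9 and S6-C4. In the same step C9-C4 drops to a single bond, and C1-N3, drawn triple on the left, is drawn double on the right. Nitrogen and sulfur stay bonded to each other on both sides, and neither the benzene ring nor the thiophene ring changes as drawn. The drawn product `c1ccc(C2=NS[C@H](c3ccsc3)C2)cc1` contains a five-membered ring in which a sulfur and a nitrogen are neighbours, and the formal charges of the left side are absent from it.

Unless something else is named, barriers are counted from the complex of the two partners and given in electronic energy, in the gas phase, at B3LYP-D3(BJ)/def2-SVP. Bond orders are Wiberg bond orders in the IAO basis. The atoms to look at are the two pairs that must become bonded, C1 with C9 and S6 with C4. 3% of the way along the stretch of the path in which the bonds change, the electronic energy at B3LYP-D3(BJ)/def2-SVP in the gas phase lies 11.2 kcal/mol above the complex of the two partners; C1-C9 measures 2.65 Å (bond order 0.06), S6-C4 measures 3.11 Å (0.05).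

How high is the barrier on this path? The calculation gives a barrier of 15.2 kcal/mol at B3LYP-D3(BJ)/def2-SVP in the gas phase, in electronic energy, above the complex of the two partners. Beside it stands a barrier of 18.3 kcal/mol at ωB97M-V/def2-TZVP//B3LYP-D3(BJ)/def2-SVP in the gas phase, in electronic energy, above the complex of the two partners. Where does the transition state lie on the stretch? 31% of the stretch of the path in which the bonds change lies before the transition state. How far have the two forming bonds come there in bond order? The two forming bonds have made 25% of their change in bond order at the transition state, on average: by that measure (under 40% early, over 60% late) it is early; where it lies on the way, in per cent of the stretch, is another measure. Along the path the bonds change in one stage.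

On the descent, the atoms to look at are again C1 and C9, and S6 and C4. 50% of the way along the stretch of the path in which the bonds change, the electronic energy at B3LYP-D3(BJ)/def2-SVP in the gas phase lies 8.5 kcal/mol above the complex of the two partners; C1-C9 measures 1.88 Å (bond order 0.68), S6-C4 measures 2.73 Å (0.43). At 50% of that stretch the path is not yet at its end: the energy there lies 39.2 kcal/mol above the minimum at the product end of the path. For the step as a whole, the calculation finds a reaction energy of -30.7 kcal/mol at B3LYP-D3(BJ)/def2-SVP in the gas phase, in electronic energy, between the minima at the two ends of the path. This step's reaction energy is better taken from ωB97M-V/def2-TZVP, which on the same geometries gives -41.0 kcal/mol.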